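`COC(=O)c1ccc([C:2]#[N+:7][CH-:3][C:9](C)=[CH2:1])cc1`

Note to self, read straight off the drawing: C2 carries a benzene ring with a methyl ester group para to it, and C9 carries a methyl group, in `COC(=O)c1ccc([C:2]#[N+:7][CH-:3][C:9](C)=[CH2:1])cc1>>COC(=O)c1ccc([C:2]2=[N:7][CH:3]=[C:9](C)[CH2:1]2)cc1`. As drawn, from left to right, this step is a 1,5-electrocyclisation of a C-vinyl nitrile ylide.

The reactant is an open chain of five heavy atoms, C2, N7, C3, C9 and C1, with the aryl group hanging off one end. C2 has a triple bond to N7, and N7 bears the formal plus charge. Its other neighbour, C3, bears the formal minus charge and one hydrogen. C3 is singly bonded to C9, and C9 has a double bond to C1, a methylene end with two hydrogens. The two ends of the chain, C2 and C1, are the atoms that get joined.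

C2-C1 forms, and it is the one bond drawn as new; no bond is drawn as breaking. The multiple bonds are redrawn around it. C9-C1 drops to a single bond. C3-C9 rises to a double bond. C2-N7 drops to a double bond. The formal charges on N7 and C3 are gone in the product, which is a neutral five-membered ring. In that ring C2 bears the aryl group, C1 is a ring methylene, and C3 keeps its one hydrogen.

The two barriers are taken from the reactant at its lowest located minimum; one level serves throughout, B3LYP-D3(BJ)/def2-SVP in the gas phase, for geometries and harmonic frequencies too; in this class one molecule passes through the saddle point. The energy that vibrations keep at absolute zero, the zero-point energy, differs between starting point and saddle point: that difference is added to the electronic barrier. This step has an electronic barrier of 12.6 kcal/mol; with zero-point energy it stands at 12.2 kcal/mol: a correction of -0.4 kcal/mol. Four in five of 73 counted steps of the class show a correction from -0.6 kcal/mol to -0.3 kcal/mol, median -0.5 kcal/mol; this step's correction lies inside that range. An estimate for a further step of the class: its electronic barrier with 0.5 kcal/mol taken off, give or take 0.2 kcal/mol; at least four counted steps in five bear that out. Here: 12.1 kcal/mol with the median correction, 12.2 kcal/mol by the calculation: 0.1 kcal/mol apart, inside the margin.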